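A: Start with the bonds that form and break in this one step: `[Ni:5](<-[C:4]1N(CCN1c1c(C)cc(cc1C)C)c1c(cc(C)cc1C)C)([Cl:6])[CH2:3][CH2:1]c1c2oc(=O)n(c2ccc1)C(=O)NCCCCc1ccccc1>>[NiH:5]<-1(<-[C:4]2N(c3c(cc(C)cc3C)C)CCN2c2c(C)cc(cc2C)C)(<-[CH2:3]=[CH:1]1c1cccc2n(c(=O)oc12)C(NCCCCc1ccccc1)=O)[Cl:6]`

B: In the drawing Ni5-H1 forms while C1-H1 breaks; C1 joins Ni5 as part of the bound alkene.

A: And the name for the event?

B: The change drawn is a beta-hydride elimination at nickel.

A: What sits on the metal, and what hangs from the chain?

B: In the starting complex Ni5 carries a dimesityl imidazolidinylidene carbene and chloride. Ni5 is also bonded to C3, and C3 is bonded to C1. C1 carries a fused benzoxazolone ring system, whose ring nitrogen bears a carboxamide with a phenylbutyl tail. At the end, Ni5 holds the former H1, Cl6, C4 and the alkene of C3 and C1.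

A: Then to the shapes. OrbMol v2 (a neural network potential) gave both geometries and energies. What does the drawing leave open at the start?

B: At the start H1 and C1 are held by Ni5 in an agostic contact, which the drawing does not show.

A: Which groups stand across the nickel from each other, and were other arrangements computed?

B: At the start C3 stands across Ni5 from C4, at the end the former H1 from Cl6, and no rearranged form was calculated.

A: How does the hydrogen travel?

B: C1-H1 is 1.23 Å at the start. At the start Ni5-H1 is 1.62 Å, at the transition state 1.45 Å, at the end 1.44 Å.

A: And C1-H1 at the saddle point?

B: No length is given for C1-H1 at the transition state, where the method is less certain.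

A: What about the carbon frame?

B: At the start Ni5-C1 reads 2.11 Å. Ni5-C3 goes from 1.89 Å at the start to 1.99 Å at the transition state. C3-C1 moves from 1.47 Å through 1.40 Å in the transition state to 1.36 Å.

A: And the other ligands on the nickel?

B: Ni5-C4 goes from 1.95 Å at the start to 1.90 Å at the saddle and to 1.86 Å at the end. Ni5-Cl6 passes from 2.17 Å at the start to 2.23 Å in the transition state and to 2.25 Å at the end. At the saddle point the angle C3-Ni5-Cl6 comes to 93°; it is 97° at the start and 90° at the end.

A: On to the energies. OrbMol v2 was fitted to ωB97M-V/def2-TZVPD; a small network taught at that level on similar steps corrected its electronic energies. Which spin state was used?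

B: All three points were computed with paired spins, as a singlet.

A: How tall is the step?

B: The measure is gas-phase electronic energy, from the starting form. The path passes through a saddle point 2.0 kcal/mol above the start. The path was traced from a single starting conformer.

A: And the far side?

B: Counted from the start, the final form is 1.7 kcal/mol lower.

A: How firm is that barrier?

B: In one direction, forward or back, the barrier lies near the method's error.

A: Is anything missing from these energies?

B: Zero-point energy is left out of the electronic energies, while a hydrogen moves in this step.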